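How does this ring come apart, and which bond goes first: `O=[S:2]1(=O)[CH2:10][CH:7]=[CH:6][CH:8]=[C:9](c2ncco2)[CH2:3]1>>O=[S:2]=O.c1coc([C:9](/[CH:8]=[CH:6]\[CH:7]=[CH2:10])=[CH2:3])n1`?

Let's begin with the drawing and go slowly. The sulfur S2 carries two oxygens and sits in a seven-membered ring, flanked by two methylene carbons, C10 and C3. Now look one atom further along on each side. C3 is joined to C9, and C9 bears the oxazole ring. C10 is joined to C7, and C7 bears no substituent. The two sides of the sulfur are therefore different, and that is worth keeping in mind.

As drawn, from left to right, this step is a cheletropic loss of sulfur dioxide from a 2,7-dihydrothiepine 1,1-dioxide to a hexa-1,3,5-triene whose middle double bond is cis along the chain.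

Two bonds break, C10-S2 and C3-S2, and sulfur dioxide leaves. Along the carbon chain left behind, the drawing shows a shift of the double bonds: C10-C7, C6-C8 and C9-C3 each rise to a double bond, while C7-C6 and C8-C9 each drop to a single bond.

So you should ask three things. Do the two carbon-sulfur bonds break evenly? Which of them has gone further at the saddle point? And where does that saddle point lie between the ring and the triene?

The bond orders are of Wiberg's kind, in the IAO basis and the charges are IAO charges, at B3LYP-D3(BJ)/def2-SVP.

The ring begins with C10-S2 at 1.85 Å at the reactant end of the path and C3-S2 at 1.84 Å. The optimised saddle point has lengths of 2.58 Å for C10-S2 and 2.16 Å for C3-S2 at the transition state. Along the path C10-S2 changes before C3-S2. In terms of progress, C10-S2 has made 77% of its change in bond order at the transition state, while C3-S2 has made 48% of its change in bond order. The path has a single stage, with a synchronicity of 0.77 at the transition state. This is a late transition state.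

What about the sulfur itself as it departs? It carries 1.91 e on S2 at the reactant end of the path, and then 1.48 e on S2 at the transition state.

Now, how high is the climb, and how much does the answer depend on the method? What follows is electronic energy at ωB97M-V/def2-TZVP on geometries from B3LYP-D3(BJ)/def2-SVP in the gas phase, with each barrier counted from the reactant at its lowest located minimum, wherever nothing else is named. The barrier in electronic energy above the reactant at its lowest located minimum in the gas phase, always with the saddle point and the minima on both sides as optimised at B3LYP-D3(BJ)/def2-SVP, comes to 20.3 kcal/mol at B3LYP-D3(BJ)/def2-SVP, 28.7 kcal/mol at PBE0-D3(BJ)/def2-SVP, 30.7 kcal/mol at ωB97X-D/def2-SVP, 36.2 kcal/mol at ωB97X-D/def2-TZVP and 37.3 kcal/mol at ωB97M-V/def2-TZVP.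

Does a continuum around the molecule change the picture? The barrier, counted from the reactant at its lowest located minimum, rises by 1.4 kcal/mol on the way from the gas phase into the SMD (solvation model based on density) continuum model of acetonitrile, at B3LYP-D3(BJ)/def2-SVP, in electronic energy.

Finally, where does the step end? The two products lie at a reaction energy that comes to 23.0 kcal/mol in electronic energy between the separate, relaxed molecules of the two sides at ωB97M-V/def2-TZVP//B3LYP-D3(BJ)/def2-SVP in the gas phase.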